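`N#Cc1cccc([C:2]#[N+:3][O-:5])c1.COC(=O)[C:9]#[C:7]C(F)(F)F`

What happens to the atoms when these two molecules meet, and how do I read the barrier of the step?

The ring of atoms in which the bonds change has five members at the saddle point, C2, N3, O5, C9 and C7, and these atoms come from this reaction: `N#Cc1cccc([C:2]#[N+:3][O-:5])c1.COC(=O)[C:9]#[C:7]C(F)(F)F>>COC(=O)[c:9]1[o:5][n:3][c:2](-c2cccc(C#N)c2)[c:7]1C(F)(F)F`. The step drawn here, read from left to right, is a 1,3-dipolar cycloaddition of a nitrile oxide to an alkyne.

Let us take the molecules one at a time. The nitrile oxide is `N#Cc1cccc([C:2]#[N+:3][O-:5])c1`. Its six-membered carbon ring carries two groups, with one ring carbon between them. One is a cyano group, and no bond of that group changes in this step. The other is the chain of C2, N3 and O5. C2 is joined to the carbon ring and bound to N3 by a triple bond. N3 carries a formal positive charge, and O5, singly bound to N3, carries a formal negative charge.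

The alkyne is `COC(=O)[C:9]#[C:7]C(F)(F)F`. Its triple bond joins C9 and C7. C9 carries a methyl ester group, and C7 carries a trifluoromethyl group.

Now read the bonds across the two molecules. Two bonds form. The new bond C2-C7 joins the carbon of the nitrile oxide to the alkyne carbon with the trifluoromethyl group, and the new bond O5-C9 joins the oxygen to the alkyne carbon with the ester group. C2-N3, triple in the nitrile oxide, is a double bond in the product, and C7-C9, triple in the alkyne, is a double bond there as well. N3-O5 is drawn as a single bond on both sides.

The product, `COC(=O)[c:9]1[o:5][n:3][c:2](-c2cccc(C#N)c2)[c:7]1C(F)(F)F`, holds a new isoxazole ring, with the ester group on C9, the trifluoromethyl group on C7 and the cyanophenyl ring on C2, and N3 and O5 carry no formal charge.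

B3LYP-D3(BJ)/def2-SVP, gas phase, for energies, geometries and harmonic frequencies alike; in this class two molecules meet at the saddle point, and both barriers count from the separated molecules. Added here is the change in zero-point energy, the energy that a molecule's vibrations keep even at absolute zero. In electronic energy 5.5 kcal/mol, with zero-point energy 5.8 kcal/mol: this reaction's correction comes to +0.3 kcal/mol. Four in five of 118 counted reactions of the class show a correction from +0.3 kcal/mol to +1.0 kcal/mol, median +0.6 kcal/mol. Among these reactions a correction of +0.6 kcal/mol brought the electronic barrier to the one with zero-point energy, within a margin of 0.4 kcal/mol, in at least four cases in five. For this reaction the sum is 6.1 kcal/mol, the computed barrier 5.8 kcal/mol: a gap of 0.3 kcal/mol, inside the margin.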